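`Cl/[CH:1]=[CH:5]/[CH:6]=[CH2:7].CC(=O)[C:8](C)=[CH2:3]`

Two bonds have to be made: C7-C8 forms and C1-C3 forms. None breaks outright. In the drawn structures C7-C6 drops to a single bond, C5-C1 drops to a single bond, C8-C3 drops to a single bond, and C6-C5 rises to a double bond.

Which molecules bring these atoms? The chain from C1 through C5 and C6 to C7 belongs to `[CH2:7]=[CH:6]/[CH:5]=[CH:1]/Cl`, with chlorine on C1. C8 and C3 belong to `[CH2:3]=[C:8](C)C(C)=O`, where C8 carries a methyl group and an acetyl group and C3 is a methylene end. The product `CC(=O)[C@@]1(C)CC=C[C@H](Cl)C1` is a cyclohexene ring.

What shape does the saddle point have? The reacting atoms form a ring of six atoms there; the arrangement is exo and the four-carbon chain is s-cis. The saddle point and the minima on both sides were optimised at B3LYP-D3(BJ)/def2-SVP in the gas phase, and every other level is a single point on those geometries.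

How is an energy to be read here? The convention comes before any value: unless something else is named, an energy here is an electronic energy at B3LYP-D3(BJ)/def2-SVP in the gas phase, and a barrier is counted from the separated molecules.

How far does the barrier of this step differ between levels? Take the basis set change within the same named method as the opening case: in electronic energy in the gas phase, the change from B3LYP-D3(BJ)/def2-SVP to B3LYP-D3(BJ)/def2-TZVP//B3LYP-D3(BJ)/def2-SVP raises the barrier, counted from the separated molecules, by 4.1 kcal/mol.

What does the remaining level do? Here the calculation finds that, in electronic energy in the gas phase, the change from B3LYP-D3(BJ)/def2-SVP to B3LYP/6-31G(d)//B3LYP-D3(BJ)/def2-SVP raises the barrier, counted from the separated molecules, by 11.0 kcal/mol.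

How high, then, is the barrier itself at the geometry's own level? The computed answer is a 12.8 kcal/mol barrier in electronic energy above the separated molecules at B3LYP-D3(BJ)/def2-SVP in the gas phase.

And with the other basis set? The single points yield a 16.9 kcal/mol barrier in electronic energy above the separated molecules at B3LYP-D3(BJ)/def2-TZVP//B3LYP-D3(BJ)/def2-SVP in the gas phase.

And at the remaining level? The same geometries give a 23.8 kcal/mol barrier in electronic energy above the separated molecules at B3LYP/6-31G(d)//B3LYP-D3(BJ)/def2-SVP in the gas phase.

What does ring closure return? At the geometry's own level the step has a -43.3 kcal/mol reaction energy in electronic energy between the separate, relaxed molecules of the two sides at B3LYP-D3(BJ)/def2-SVP in the gas phase. Next stands a -35.9 kcal/mol reaction energy in electronic energy between the separate, relaxed molecules of the two sides at B3LYP-D3(BJ)/def2-TZVP//B3LYP-D3(BJ)/def2-SVP in the gas phase. The remaining level assigns the step a -33.2 kcal/mol reaction energy in electronic energy between the separate, relaxed molecules of the two sides at B3LYP/6-31G(d)//B3LYP-D3(BJ)/def2-SVP in the gas phase. Outside that comparison, ωB97M-V/def2-TZVP, which benchmarks usually find more accurate, gives this step a barrier of 19.6 kcal/mol and a reaction energy of -45.5 kcal/mol on the same geometries.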